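`O=[N+]([O-])c1ccc([C:3]([O:7][CH2:8][CH:2]=[CH2:5])=[S:1])cc1`

A forecaster given only two structures would look first at the atoms on C3. The step as drawn is `O=[N+]([O-])c1ccc([C:3]([O:7][CH2:8][CH:2]=[CH2:5])=[S:1])cc1>>O=[N+]([O-])c1ccc([C:3](=[O:7])[S:1][CH2:5][CH:2]=[CH2:8])cc1`. In the reactant, C3 carries a double bond to S1 and a single bond to O7, and O7 bears an allyl chain that runs through C8 and C2 to C5, with its double bond between C2 and C5. In the product, C3 carries a double bond to O7 and a single bond to S1, and S1 bears the chain through C5, with its double bond now between C2 and C8. A benzene ring stands on C3 at both ends, and a nitro group sits para to C3 on that ring; neither group changes in the step as drawn. Read around the array, the atoms run S1, C3, O7, C8, C2, C5 and back to S1 through the new bond. S1-C5 forms and O7-C8 breaks. In the drawing, C3-O7 rises to a double bond and S1-C3 drops to a single bond. In the chain, C8-C2 rises to a double bond and C2-C5 drops to a single bond.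

The step drawn here, read from left to right, is a concerted [3,3] rearrangement of an O-allylic thiono compound to the S-allylic thiolo compound.

The forecaster reasoned that trading a carbon-sulfur double bond for a carbon-oxygen double bond would be strongly favourable. The step should then be clearly exothermic, and its transition state should sit on the reactant side. The forecaster argued that the nitrophenyl group would pull electron density toward the ring. That pull should stabilise partial negative charge on the fragment around C3 as a cation-like allyl piece moved between oxygen and sulfur. Such polar, loose character should lower the barrier relative to an unsubstituted or electron-rich case. The forecaster thought that large, soft sulfur could begin its bond at long range and help to keep the barrier down. From these arguments the forecaster inferred a figure for the barrier. The forecaster judged the two distances from ordinary single-bond lengths of the atom pairs. The breaking O7-C8 bond should be only moderately stretched at the transition state. The forecaster pictured the forming S1-C5 bond as still long there. The forecaster concluded that these two distances would make the transition state early.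

The calculation now takes up the same structures. The path has a single stage, and its saddle point has a single imaginary frequency of 393i cm-1. At that saddle point the six reacting atoms lie roughly as in the chair form of cyclohexane.

The energies of the step come next: energies are given in electronic energy at ωB97M-V/def2-TZVP//B3LYP-D3(BJ)/def2-SVP in the gas phase, unless something else is named, and a barrier is counted from the reactant at its lowest located minimum. Overall, the step comes out with a reaction energy of -12.5 kcal/mol in electronic energy between the separate, relaxed molecules of the two sides at ωB97M-V/def2-TZVP//B3LYP-D3(BJ)/def2-SVP in the gas phase. The height of the saddle point is the next question. Keeping the structures of the saddle point and of the minima on both sides as B3LYP-D3(BJ)/def2-SVP gave them, the barrier in electronic energy above the reactant at its lowest located minimum in the gas phase is 27.6 kcal/mol at B3LYP-D3(BJ)/def2-SVP, 25.7 kcal/mol at B3LYP-D3(BJ)/def2-TZVP, 32.5 kcal/mol at M06-2X/def2-TZVP, 32.1 kcal/mol at ωB97X-D/def2-TZVP and 31.6 kcal/mol at ωB97M-V/def2-TZVP. The blind forecast of 24.0 kcal/mol for the barrier in electronic energy above the reactant at its lowest located minimum at ωB97M-V/def2-TZVP//B3LYP-D3(BJ)/def2-SVP in the gas phase lies 7.6 kcal/mol under the calculated value.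

Now the geometry of the ring. The breaking bond begins from an O7-C8 distance of 1.45 Å at the reactant end of the path. The optimised saddle point has an O7-C8 distance of 1.90 Å at the transition state. The forecast of 2.05 Å for O7-C8 is 0.15 Å longer than the calculated value and counts as a hit. For the forming bond the reference is an S1-C5 distance of 1.85 Å at the product end of the path. The same saddle point has an S1-C5 distance of 2.60 Å at the transition state. The forecast of 2.55 Å for S1-C5 is 0.05 Å shorter than the calculated value and counts as a hit.

Distances alone leave open how far each bond has changed, and bond orders speak to that; the charges are IAO charges and the bond orders are of Wiberg's kind, in the IAO basis, at B3LYP-D3(BJ)/def2-SVP. At the saddle point the calculation has O7-C8 with a bond order of 0.43 at the transition state and S1-C5 with a bond order of 0.29. Around C3 the ring has C3-O7 with a bond order of 1.40 and S1-C3 with a bond order of 1.41. Along the allyl chain stand C8-C2 with a bond order of 1.35 and C2-C5 with a bond order of 1.58.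

How far has each of the two reacting bonds travelled? O7-C8 has covered 52% of the way to its product bond order, and S1-C5 has covered 30% of the way to its product bond order. The imaginary mode gives a second measure of the motion at this point. Of the stretching of the two forming and breaking bonds in the imaginary mode, O7-C8 makes up 77%. The two bonds can also be read as one figure. On average the two forming and breaking bonds stand at 41% of their change in bond order at the transition state. The blind forecast that the transition state would be early does not hold: this is a central transition state.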